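At the reactant end of the path stand two molecules: carbon monoxide, `[C-:9]#[O+:4]`, and a dimethylcyclobutene, `CC1=C[CH:6](C)C1`. The whole step is drawn as `[C-:9]#[O+:4].CC1=C[CH:6](C)C1>>CC1=C[C:6](C)([CH:9]=[O:4])C1`.

Read the drawing the way you read any reaction scheme, atom by atom. The hydrocarbon has a ring of four atoms with one double bond, and a methyl group on one of the alkene carbons. The spot to watch is the ring carbon C6, which carries a second methyl group and one hydrogen, H6. Carbon monoxide brings C9 and O4, joined by a triple bond as drawn.

Now compare the two sides. In the product, C6 carries its methyl group and an aldehyde group, and the former H6 is bonded to C9. So C6-H6 breaks, C9-H6 forms and C6-C9 forms, all in the same step, and C9-O4 drops to a double bond. The ring and its double bond come through as drawn. C6, C9 and H6 make up a ring of three atoms at the transition state, and C9-O4 lies outside that ring.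

Anyone planning a route wants to know a few things here. Where does the transition state lie? How high is it? And do the bonds change together or one after the other?

Some ground rules for the numbers come next. What follows is electronic energy at B3LYP-D3(BJ)/def2-SVP in the gas phase wherever nothing else is named, with each barrier counted from the complex of the two partners. Also, the bond orders are of Wiberg's kind, in the IAO basis and the charges are IAO charges.

Now to the atoms. Watch the gap between C9 and H6, the gap between C6 and C9, and the bond that holds H6 on C6. At 2% of the stretch of the path in which the bonds change the electronic energy at B3LYP-D3(BJ)/def2-SVP in the gas phase is 7.3 kcal/mol above the complex of the two partners, with C9-H6 at 1.95 Å (bond order 0.06), C6-C9 at 2.88 Å (0.04), C6-H6 at 1.10 Å (0.88).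

Then look at the same three contacts once more, with an eye on H6, the atom that has to change partners. At 50% of that stretch the energy is 33.3 kcal/mol, with C9-H6 at 1.40 Å (bond order 0.25), C6-C9 at 2.32 Å (0.20), C6-H6 at 1.10 Å (0.66). The point at 50% of that stretch is not the path's end: its energy stands 41.4 kcal/mol above the minimum at the product end of the path. The step has a reaction energy in electronic energy between the minima at the two ends of the path at B3LYP-D3(BJ)/def2-SVP in the gas phase that comes to -8.1 kcal/mol.

Where, then, does the transition state lie on this stretch? The transition state comes at 70% of the stretch of the path in which the bonds change. Judged by how far the bond changes have come, the transition state is late.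

How high is that saddle point? The calculation gives a barrier in electronic energy above the complex of the two partners at B3LYP-D3(BJ)/def2-SVP in the gas phase that comes to 73.6 kcal/mol. Right beside it stands a barrier in electronic energy above the complex of the two partners at ωB97M-V/def2-TZVP//B3LYP-D3(BJ)/def2-SVP in the gas phase that comes to 83.7 kcal/mol. As for the shape of the route, the path has a single stage.

That leaves the three bonds themselves. Do they change together or one after the other? Take each bond in turn and ask where along the stretch it reaches its midpoint. C6-H6 is half changed at 59% of the stretch of the path in which the bonds change, C9-H6 is half changed at 60% of that stretch, and C6-C9 is half changed at 66% of that stretch.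

Finally, stop at the saddle point and compare how far each bond has come there. C6-H6 and C9-H6 are about equally far along at the transition state, and at the transition state, C6-C9 is less advanced than C9-H6.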